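`CC[C:8]1=[CH:9][C:7](=O)[C@H:2]1F`

Let us begin at the board with the bonds. C7-C2 breaks. C7-C9 rises to a double bond, C8-C2 rises to a double bond, and C9-C8 drops to a single bond. Every bond of the ring as drawn appears on that list, and each of the two atoms C7 and C8 has a part in two of those bonds.

Now the molecules themselves. The reactant, `CC[C:8]1=[CH:9][C:7](=O)[C@H:2]1F`, is a four-membered ring with a carbonyl group in it. C2 is bonded to C7 and to C8, and it carries the fluorine and one hydrogen. C7 carries the carbonyl oxygen. C8 carries the ethyl group, and C9, with its one hydrogen, is bonded to both C7 and C8.

On the other side of the arrow we write `CC/[C:8]([CH:9]=[C:7]=O)=[CH:2]\F`, an open chain. C7 stands at one end of it, with one double bond to oxygen and one to C9. C2 stands at the other end, with its fluorine and its hydrogen, in a double bond to C8. The ethyl group stays on C8 on both sides of the arrow.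

As drawn, from left to right, this step is an electrocyclic ring opening of a cyclobutenone to a vinylketene.

So we have questions for the path. How high is the top of the climb? Where, in the stretch in which these bonds change, does the transition state lie? How many stages does the path have? And how do the two ends compare in energy?

We need two conventions on the board before we walk it. For the numbers, what follows is electronic energy at B3LYP-D3(BJ)/def2-SVP in the gas phase wherever nothing else is named, with each barrier counted from the minimum at the reactant end of the path. For the bonds, the bond orders are of Wiberg's kind, in the IAO basis and the charges are IAO charges.

The atoms to look at are C7 and C2, the ends of the bond that breaks. In the calculation, 24% into the stretch of the path in which the bonds change, the electronic energy at B3LYP-D3(BJ)/def2-SVP in the gas phase stands at 12.6 kcal/mol above the minimum at the reactant end of the path; C7-C2 is 1.74 Å long (bond order 0.78).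

Next we move our attention up toward the top of the climb. Where along the stretch does the change in C7-C2 reach its midpoint? C7-C2 reaches half of its change at 55% of the stretch of the path in which the bonds change.

And where is the top itself? On the computed path, the transition state comes at 59% of that stretch. Judged by how far the bond changes have come, the transition state is central.

How high does that top stand? Its height is a barrier in electronic energy above the minimum at the reactant end of the path at B3LYP-D3(BJ)/def2-SVP in the gas phase that comes to 22.5 kcal/mol, and beside it stands a barrier in electronic energy above the minimum at the reactant end of the path at ωB97M-V/def2-TZVP//B3LYP-D3(BJ)/def2-SVP in the gas phase that comes to 26.0 kcal/mol.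

How many stages are there, then? The path has a single stage.

Now we pass over the top and return to the same two atoms, C7 and C2. What remains of the link between them? Beyond the top, 74% into the stretch of the path in which the bonds change, the electronic energy at B3LYP-D3(BJ)/def2-SVP in the gas phase stands at 18.8 kcal/mol above the minimum at the reactant end of the path; C7-C2 is 2.25 Å long (bond order 0.21).

The point at 74% of that stretch is not the path's end: its energy stands 20.4 kcal/mol above the minimum at the product end of the path. The calculation gives a -1.6 kcal/mol reaction energy in electronic energy between the minima at the two ends of the path at B3LYP-D3(BJ)/def2-SVP in the gas phase.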